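`C/[N:4]=[CH:8]/[CH:2]=[C:3](/c1cccc([N+](=O)[O-])c1)[CH3:5]>>C[NH:4]/[CH:8]=[CH:2]\[C:3](c1cccc([N+](=O)[O-])c1)=[CH2:5]`

`COc1cccc(/[C:3](=[CH:2]/[CH:8]=[N:4]/C)[CH3:5])c1>>COc1cccc([C:3](/[CH:2]=[CH:8]\[NH:4]C)=[CH2:5])c1`

The two reactions drawn here belong to one class: read from left to right, each is a [1,5] sigmatropic shift of hydrogen from a methyl group, cis to the imine carbon and facing the lone pair of nitrogen, to the nitrogen of a 1-azadiene, giving a dienamine.

The single change between the two structures: the 3-nitrophenyl member has a nitro group on its benzene ring where the 3-methoxyphenyl member has a methoxy group. Everything else is drawn the same, labels included. Each reactant is an imine joined to an alkene: N4 is double-bonded to C8, C8 is singly bonded to C2, and C2 is double-bonded to C3. N4 carries a methyl group. C3 carries two substituents: the methyl group whose carbon is C5, and the aryl ring. H5 is one of the three hydrogens on C5.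

One bond forms, H5-N4, and one breaks, H5-C5. Along the chain, C5-C3 rises to a double bond, C3-C2 drops to a single bond, C2-C8 rises to a double bond, and C8-N4 drops to a single bond.

Note to self: C3 is bonded to a ring carbon, and the changed group stands meta to that ring carbon. It sits further off, on neither a reacting atom nor a neighbour of one.

Each product is a dienamine: N4 holds the former H5 and its methyl group, C5 is a terminal methylene on C3, and the aryl ring stays on C3.

No structure is optimised anew in the solvent model: the geometries are the gas-phase ones; electronic energy and the level B3LYP-D3(BJ)/def2-SVP apply to every barrier here; two barriers that lie 1.0 kcal/mol or less apart count as too close to call; the zero of both barriers is the reactant at its lowest located minimum.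

In the gas phase the barrier is 24.2 kcal/mol for the 3-nitrophenyl member and 25.8 kcal/mol for the 3-methoxyphenyl member; the gap is 1.6 kcal/mol, and the lower barrier is the 3-nitrophenyl member's.

In a conductor-like polarizable continuum model of toluene, the 3-nitrophenyl member has a barrier of 24.4 kcal/mol and the 3-methoxyphenyl member one of 26.5 kcal/mol; the gap is 2.1 kcal/mol, and the lower barrier is the 3-nitrophenyl member's.

From the gas phase to the conductor-like model of toluene the 3-nitrophenyl member's barrier moves by +0.2 kcal/mol and the 3-methoxyphenyl member's by +0.7 kcal/mol; the gap, the 3-methoxyphenyl member's barrier less the 3-nitrophenyl member's, goes from +1.6 kcal/mol to +2.1 kcal/mol: a move of 0.5 kcal/mol.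

For the 163 pairs counted in this class, which 135 reactions make up, the sizes of the moves have these medians: 0.2 kcal/mol for a barrier, 0.2 kcal/mol for a gap; for eight of ten gaps the move is 0.6 kcal/mol or less; 91 of the pairs have a gap that is called in the gas phase: in the conductor-like model of toluene the order is kept in 86 of these, turned round in none and too close to call in 5; this pair is one of those counted.

For a further pair of this class, the estimate of the gap in the conductor-like model of toluene is the gap in the gas phase, to within 0.6 kcal/mol in eight cases of ten; a barrier by itself moves by 0.2 kcal/mol in the median, no further than a gap (0.2 kcal/mol); the 0.6 kcal/mol comes from the spread of the gaps' moves and says nothing of the error of the continuum model.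

Here the gap moves by 0.5 kcal/mol, which is within the allowance of 0.6 kcal/mol; the order of the two holds, with the 3-nitrophenyl member the lower in the gas phase as in the conductor-like model of toluene.

How often such an estimate holds was counted on some computed cases of the class; for further cases it may hold less often.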